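We write the step on the board, `[BH3-:1][NH3+:5].C[C:7](c1cc(F)cc(F)c1)=[O:2]>>[BH2:1][NH2:5].C[C@@H:7](c1cc(F)cc(F)c1)[OH:2]`, and start with the bonds that have to be made and broken. H5-O2 and H1-C7 form, H5-N5 and B1-H1 break, and C7-O2 drops to a single bond. So H1 leaves boron and goes to the carbonyl carbon C7, while H5 leaves nitrogen and goes to the carbonyl oxygen O2. Both hydrogens start on neighbouring atoms of the one small molecule, and both end on the two atoms of the carbonyl group. As drawn, B1 carries a formal negative charge and N5 a formal positive one, and on the product side both are neutral. C7 keeps its methyl group and its difluorophenyl ring throughout.

As drawn, from left to right, this step is a transfer of two hydrogens from an amine borane to a carbonyl group.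

We found the saddle point and the minima on both sides by optimisation at B3LYP-D3(BJ)/def2-SVP, and every other level we use today is a single point on those geometries. What does B3LYP-D3(BJ)/def2-TZVP give on them? What does ωB97M-V/def2-TZVP give? And how far does each number stand from the one at the level of the optimisation?

For the energies on this board, what follows is electronic energy at B3LYP-D3(BJ)/def2-SVP in the gas phase wherever nothing else is named, with each barrier counted from the separated molecules. For our saddle point, the calculation gives a 2.1 kcal/mol barrier in electronic energy above the separated molecules at B3LYP-D3(BJ)/def2-SVP in the gas phase. The single points come next, and the one we take up now returns a 5.3 kcal/mol barrier in electronic energy above the separated molecules at B3LYP-D3(BJ)/def2-TZVP//B3LYP-D3(BJ)/def2-SVP in the gas phase. Keeping the same structures, we turn to the remaining one, which comes out at a 7.4 kcal/mol barrier in electronic energy above the separated molecules at ωB97M-V/def2-TZVP//B3LYP-D3(BJ)/def2-SVP in the gas phase.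

Now we set the products against the reactants, in the same order. We begin with a reaction energy in electronic energy between the separate, relaxed molecules of the two sides at B3LYP-D3(BJ)/def2-SVP in the gas phase that comes to -16.9 kcal/mol. The next entry on the board is a reaction energy in electronic energy between the separate, relaxed molecules of the two sides at B3LYP-D3(BJ)/def2-TZVP//B3LYP-D3(BJ)/def2-SVP in the gas phase that comes to -17.9 kcal/mol. We close this column with a reaction energy in electronic energy between the separate, relaxed molecules of the two sides at ωB97M-V/def2-TZVP//B3LYP-D3(BJ)/def2-SVP in the gas phase that comes to -19.7 kcal/mol.

Back to the saddle point, and to the distance of each barrier from the level of the optimisation. Going from B3LYP-D3(BJ)/def2-SVP to B3LYP-D3(BJ)/def2-TZVP//B3LYP-D3(BJ)/def2-SVP, in electronic energy in the gas phase, raises the barrier, counted from the separated molecules, by 3.2 kcal/mol. And for the remaining single point, going from B3LYP-D3(BJ)/def2-SVP to ωB97M-V/def2-TZVP//B3LYP-D3(BJ)/def2-SVP, in electronic energy in the gas phase, raises the barrier, counted from the separated molecules, by 5.3 kcal/mol.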